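Bonds to make and break in `c1ccc(O[C:5]([CH:3]=[C:7]=[O:9])=[O:1])cc1.C1CC1[CH:6]=[O:10]>>c1ccc(O[C:5]2=[CH:3][C:7](=[O:9])[O:10][C@@H:6](C3CC3)[O:1]2)cc1`: O1-C6 and C7-O10 form, and no bond breaks outright; everything else is a change of bond order.

As drawn, from left to right, this step is a [4+2] cycloaddition of an alpha-oxoketene with a carbonyl compound to a 1,3-dioxin-4-one.

The oxoketene `[O:9]=[C:7]=[CH:3][C:5](=[O:1])Oc1ccccc1` has its ketene end at C7, which is double-bonded to C3 and to O9. C3 carries one hydrogen and links to C5, the carbon of a phenyl ester group: C5 holds O1 as its carbonyl oxygen and also bears the phenoxy group. The reacting stretch of this molecule is O1, C5, C3, C7, four atoms in a row.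

The partner `[O:10]=[CH:6]C1CC1` is an aldehyde: C6 carries one hydrogen and a cyclopropyl group and is double-bonded to O10. Its reacting stretch is just C6 and O10, two atoms.

Note the pairing of the ends: O1 goes to the aldehyde carbon C6, and the ketene carbon C7 goes to the aldehyde oxygen O10. In the same step C3-C7 drops to a single bond, O1-C5 drops to a single bond, C6-O10 drops to a single bond, and C5-C3 rises to a double bond.

New in `[O:9]=[C:7]1[CH:3]=[C:5](Oc2ccccc2)[O:1][C@H:6](C2CC2)[O:10]1` is a six-membered ring of O1, C5, C3, C7, O10 and C6. C6 now bears O1 and O10, along with its hydrogen and the cyclopropyl group, and is drawn as a stereocentre. C7 now bears O10 and keeps O9 as a carbonyl oxygen. C5 keeps the phenoxy group and shares the ring's carbon-carbon double bond with C3.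

Electronic energies in the gas phase, barriers from the complex of the two partners; both levels on geometries from B3LYP-D3(BJ)/def2-SVP. Counted from the separated molecules this step's barrier at B3LYP/def2-SVP is 4.4 kcal/mol: the two first bind to a complex 1.0 kcal/mol below them, and it is from that complex that the climb to the saddle point starts; so the barriers here count from it. The depth of the complex is no sharp number here: in a double-zeta basis close partners borrow each other's basis functions, and that lowers both the complex and the transition state by a few kcal/mol against the separated molecules. +2.6 kcal/mol: by so much this step's barrier moves from B3LYP/def2-SVP, 5.4 kcal/mol, to B3LYP-D3(BJ)/def2-SVP, 8.0 kcal/mol. Among the 248 steps of its class computed alike the median move is -0.7 kcal/mol; between -1.7 kcal/mol and +1.4 kcal/mol lie eight of ten: this step lies over the upper end of that span. Add the class's median to a barrier at B3LYP/def2-SVP: in eight of ten or more of these steps the sum lay within 2.1 kcal/mol of the barrier at B3LYP-D3(BJ)/def2-SVP; on a next step of the class allow for as much. This step's own sum, 4.7 kcal/mol, misses its barrier at B3LYP-D3(BJ)/def2-SVP by 3.3 kcal/mol: more than the allowance; without the median added the miss is 2.6 kcal/mol; this step is itself among the 248 steps counted.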